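Every bond stays the same on both sides of this step, and that answers half of your question about what the ring does. Here is the molecule: `C(=C(/C(=O)[O:8][C@H:4]1[C@H:1]([C@H:3]([O:9][C@@H:11]([O:10]C(C)([C@@H]2CCC(C)=CC2)C)[C@@H:6]1[O:2]C(=O)C)[CH3:5])[OH:7])C)/C`. What happens here is a tetrahydropyran ring passing out of its chair. The ring runs through C1, C3, O9, C11, C6 and C4, with O9 as its only oxygen. Behind coordinates and energies stands OrbMol v2 (a neural network potential). Now go round the ring. C1 carries the hydroxyl O7, and C3 carries the methyl C5. C11 is bonded to both O9 and O10, and O10 leads to a quaternary carbon bearing a cyclohexene ring. C6 holds an acetate through O2, and C4 holds an unsaturated ester through O8. How does each group stand on the ring? O7 on C1 is axial, C5 on C3 is equatorial, O10 on C11 is equatorial, O2 on C6 is equatorial and O8 on C4 is equatorial in the starting chair. Is this the chair the ring prefers? Whether this chair is the lower of the two was not computed. What shape does the ring reach? The ring starts as a chair and ends as a boat-like form. In the chair the total pucker of the ring is 0.57 Å, at the transition state 0.56 Å, in the boat-like form 0.71 Å. The potential was fitted to ωB97M-V/def2-TZVPD. What does the step cost in energy? The measure is gas-phase electronic energy, from the first minimum. The climb out of the chair takes a 7.9 kcal/mol barrier. One initial conformer lies behind the barrier. The end lies 5.7 kcal/mol above the start. From the boat-like form the ring faces 2.2 kcal/mol for the reverse step. This is the first leg of a ring inversion; the way on to the other chair was not computed.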